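`n1[c:1]([c:8]([n:4]cc1)-[c:7]1[cH:5]c(Cl)cc[c:6]1OCc1ccccc1)-[c:3]1cccc(C(=O)O)c1`
`c1cc(ccc1)-n1nc(C(C)(C)C)cc1NC(C[S:12][c:16]1nn[n:14][n:9]1-[c:13]1[cH:11]ccc[c:10]1OCC)=O`
`c1nc(n(c1)C)[S:19][c:18]1[c:25]([n:22]c(C)nc1)-[c:17]1[c:21](ccc[cH:20]1)[OH:24]`

Begin with the rings: a benzoic acid ring is joined through C3-C1 to a pyrazine ring, and that pyrazine is joined through C8-C7 to a benzene ring carrying a chlorine and a benzyloxy group: `n1[c:1]([c:8]([n:4]cc1)-[c:7]1[cH:5]c(Cl)cc[c:6]1OCc1ccccc1)-[c:3]1cccc(C(=O)O)c1`, case A. The step, each time, is a rotation about the bond between two aromatic rings, through the flat form. Your one-line question concerns three such turns, and the reading goes the same way for each: find the axis, name its neighbours, then pair them across the turn. Both energies and geometries were taken from OrbMol v2, a neural network potential. In case A the axis is C8-C7, between the pyrazine and the chlorinated ring. Of the four atoms beside the axis of case A, N4 is bare, C1 bears an aryl ring, C5 bears a hydrogen and C6 bears an ether oxygen. The ether oxygen on C6 leads on to a benzyl group, and the chlorine sits one carbon beyond C5. At the transition state C1 of case A faces C5 and N4 faces C6. The twist about C8-C7 of case A is about 65° in the first minimum, 6° in the transition structure and about 65° in the second minimum. Where C1 of case A passes C5, C3···H5 closes to 2.19 Å at the saddle. C3-C1 of case A turns as well on the way.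

The second molecule holds a benzene ring and a tetrazole ring, joined through N9-C13: `c1cc(ccc1)-n1nc(C(C)(C)C)cc1NC(C[S:12][c:16]1nn[n:14][n:9]1-[c:13]1[cH:11]ccc[c:10]1OCC)=O`, case B. Here the axis joins a ring nitrogen to a ring carbon, and the rest of the tetrazole is nitrogen apart from C16. Of the four atoms beside the axis of case B, C16 bears a sulfur substituent, N14 is bare, C10 bears an ether oxygen and C11 bears a hydrogen. The ether on C10 is an ethoxy group, while the sulfur on C16 leads through a methylene group and an amide to a pyrazole ring with a tert-butyl group and a phenyl ring. In the flat form of case B C16 lines up with C11, and N14 with C10. The twist of one ring against the other of case B moves from about 70° through 2° at the saddle to about 65°. On the edge where C16 of case B faces C11, the closest contact at the saddle point is S12···H11 at 2.28 Å. The potential imitates ωB97M-V in def2-TZVPD.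

The third molecule pairs a pyrimidine ring with a phenol ring, joined through C25-C17: `c1nc(n(c1)C)[S:19][c:18]1[c:25]([n:22]c(C)nc1)-[c:17]1[c:21](ccc[cH:20]1)[OH:24]`, case C. Next to the axis of case C, C18 bears a sulfur substituent, N22 is bare, C21 bears a hydroxy group and C20 bears a hydrogen. The sulfur on C18 leads to an imidazole ring with a methyl group on nitrogen, and the pyrimidine carries its own methyl group between the ring nitrogens. Going through the plane brings C18 of case C past C20 and N22 past C21. The angle between the two ring planes of case C reads 6° at the transition state, against about 35° in the first minimum and about 35° in the second minimum. On the edge where C18 of case C faces C20, the closest contact at the saddle point is S19···H20 at 2.37 Å. C18-S19 of case C turns as well on the way. C21-O24 of case C turns as well on the way.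

Now to your question: how do the barriers rank across these three molecules? Gas-phase electronic energy is meant, measured from the starting minimum. The computation yields a climb of 14.4 kcal/mol to the saddle point for case A. Beside it stands a saddle point 8.9 kcal/mol above the start for case B. The third entry is a 3.7 kcal/mol barrier for case C. One starting conformer of each molecule was followed. The end of case A lies at 0.6 kcal/mol against the start, which counts as level. A single way over the top was computed for each molecule, and more may exist. The second minimum of case B sits 1.5 kcal/mol above the first. Ranked by rising barrier: case C, case B, case A. The end of case C lies 2.4 kcal/mol above the start. These are different molecules, so a gap in barrier need not come from the axis alone.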